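Two bonds have to break in `C[C@H:7]1[C:4](=O)[O:9][CH2:8][CH:3]=[C:6]1C(F)(F)F>>C/[CH:7]=[C:6](\C(F)(F)F)[CH:3]=[CH2:8].O=[C:4]=[O:9]`: C7-C4 and C8-O9. C7-C6 rises to a double bond, C3-C8 rises to a double bond and O9-C4 rises to a double bond, while C6-C3 drops to a single bond.

The reactant is a six-membered ring. The methyl group stands on C7, the trifluoromethyl group on C6, and C4 carries the carbonyl oxygen. The chain C7, C6, C3, C8 becomes the diene `C=C/C(=C/C)C(F)(F)F`, and C4 departs with O9 and the carbonyl oxygen as `O=C=O`.

As drawn, from left to right, this step is a retro-hetero-Diels-Alder loss of carbon dioxide from a 3,6-dihydro-2-pyranone to a diene.

What is open? How high is the saddle point on the way to these products? From which point on the path is that height taken? How far does the height move when the energy is taken from another method, and how far when a continuum surrounds the molecule? And where does the step end?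

A height needs a convention behind it. Barriers are counted from the reactant at its lowest located minimum; unless something else is named they are given in electronic energy, in the gas phase, at ωB97M-V/def2-TZVP//B3LYP-D3(BJ)/def2-SVP.

On that footing, the calculation finds a 48.3 kcal/mol barrier in electronic energy above the reactant at its lowest located minimum at ωB97M-V/def2-TZVP//B3LYP-D3(BJ)/def2-SVP in the gas phase.

Does the height depend on where the count begins? A path traced down from the saddle point ends in a minimum on the reactant side, and that minimum is a starting point of its own. Here the computed path has a 48.4 kcal/mol barrier in electronic energy above the minimum at the reactant end of the path at ωB97M-V/def2-TZVP//B3LYP-D3(BJ)/def2-SVP in the gas phase.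

What happens if the structures stay untouched and only the method for the energy changes? With the saddle point and the minima on both sides kept as optimised at B3LYP-D3(BJ)/def2-SVP, the barrier in electronic energy above the reactant at its lowest located minimum in the gas phase comes to 42.1 kcal/mol at B3LYP-D3(BJ)/def2-SVP, 49.2 kcal/mol at M06-2X/def2-TZVP, 47.1 kcal/mol at ωB97X-D/6-311+G(d,p), 48.0 kcal/mol at ωB97X-D/def2-TZVP and 48.3 kcal/mol at ωB97M-V/def2-TZVP.

How large is each step away from the level that produced the geometries? Three comparisons settle this. Going from B3LYP-D3(BJ)/def2-SVP to M06-2X/def2-TZVP//B3LYP-D3(BJ)/def2-SVP, in electronic energy in the gas phase, raises the barrier, counted from the reactant at its lowest located minimum, by 7.1 kcal/mol. Next, going from B3LYP-D3(BJ)/def2-SVP to ωB97X-D/6-311+G(d,p)//B3LYP-D3(BJ)/def2-SVP, in electronic energy in the gas phase, raises the barrier, counted from the reactant at its lowest located minimum, by 5.0 kcal/mol. The third comparison is this: going from B3LYP-D3(BJ)/def2-SVP to ωB97X-D/def2-TZVP//B3LYP-D3(BJ)/def2-SVP, in electronic energy in the gas phase, raises the barrier, counted from the reactant at its lowest located minimum, by 5.9 kcal/mol.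

Does a surrounding continuum move the barrier? Two solvents, each with two continuum models, answer that. For the one, going from the gas phase to a conductor-like polarizable continuum model of acetonitrile at B3LYP-D3(BJ)/def2-SVP, in electronic energy, moves the barrier, counted from the reactant at its lowest located minimum, by 0.4 kcal/mol, which counts as about the same, and going from the gas phase to the SMD (solvation model based on density) continuum model of acetonitrile at B3LYP-D3(BJ)/def2-SVP, in electronic energy, moves the barrier, counted from the reactant at its lowest located minimum, by 0.1 kcal/mol, which counts as about the same. For the other, going from the gas phase to a conductor-like polarizable continuum model of toluene at B3LYP-D3(BJ)/def2-SVP, in electronic energy, moves the barrier, counted from the reactant at its lowest located minimum, by 0.1 kcal/mol, which counts as about the same, and going from the gas phase to the SMD (solvation model based on density) continuum model of toluene at B3LYP-D3(BJ)/def2-SVP, in electronic energy, moves the barrier, counted from the reactant at its lowest located minimum, by 0.2 kcal/mol, which counts as about the same.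

Where does the step lead? The path closes on the diene and carbon dioxide. Its balance stands as a -0.5 kcal/mol reaction energy in electronic energy between the minima at the two ends of the path at B3LYP-D3(BJ)/def2-SVP in the gas phase, and beside that stands a 0.5 kcal/mol reaction energy in electronic energy between the minima at the two ends of the path at ωB97M-V/def2-TZVP//B3LYP-D3(BJ)/def2-SVP in the gas phase.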